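`CC[C:3]#[N+:1][O-:8].O=C1C=CC(=O)[CH:2]=[C:6]1F`

On the reacting atoms, as drawn: C3 carries an ethyl group, C6 carries a fluorine, and C2 carries one hydrogen. C6 and C2 each have a ring carbonyl carbon right beside them, a different one for each, so both ends of the double bond C6-C2 sit next to a ketone group. Note to self: C6 is the fluorine end and C2 the hydrogen end, and they are easy to swap.

The first molecule is `CC[C:3]#[N+:1][O-:8]`, an open chain C3, N1, O8 with the ethyl group as its one substituent. C3 is triple-bonded to N1, N1 bears a formal plus charge, and O8, singly bonded to N1, bears a formal minus charge.

The second molecule is `O=C1C=CC(=O)[CH:2]=[C:6]1F`, a six-membered carbon ring with two ketone groups, their carbonyl carbons separated on each side by two ring atoms. It has two ring double bonds. One of them is C6-C2; the other has hydrogens on both its carbons and takes no part in the change.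

The whole change: `CC[C:3]#[N+:1][O-:8].O=C1C=CC(=O)[CH:2]=[C:6]1F>>CC[C:3]1=[N:1][O:8][C@@H:2]2C(=O)C=CC(=O)[C@:6]12F`. In the same step, the new bond C3-C6 forms, the new bond O8-C2 forms, and C6-C2 drops to a single bond. C3-N1, triple as drawn in the first molecule, is drawn double in the product. At the transition state the reacting atoms form a ring of five atoms: C3, N1, O8, C2, C6.

The product is `CC[C:3]1=[N:1][O:8][C@@H:2]2C(=O)C=CC(=O)[C@:6]12F`, with no formal charges left. Its new five-membered ring shares the C6-C2 edge with the old six-membered ring. The ethyl group stays on C3, the fluorine stays on C6, which now has no hydrogen, and the hydrogen stays on C2, which now also holds the ring oxygen O8. Both ketone groups and the untouched ring double bond remain in the six-membered ring.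

As drawn, this reaction is a 1,3-dipolar cycloaddition of a nitrile oxide to an alkene; a card of that class is counted over 54 such reactions that we have computed ourselves, each with a path that joins its two ends; all of them pair a nitrile oxide with a doubly activated cyclic alkene. A barrier counts from the separated molecules; all energies are electronic, at ωB97M-V/def2-TZVP//B3LYP-D3(BJ)/def2-SVP in the gas phase. The card's median barrier is 7.4 kcal/mol, and eight of ten of its barriers lie between 5.1 kcal/mol and 12.6 kcal/mol. Tried on its own members, each left out in turn, the median of the others misses the calculated barrier by 2.3 kcal/mol on the mean; 56% of these estimates lie within two kcal/mol. For this reaction the estimate, the median of the other members, is 7.3 kcal/mol. Computed for this reaction itself, the barrier is 10.9 kcal/mol. Among the card's barriers this one lies inside the span that holds eight of ten. At 3.6 kcal/mol too low, the estimate's miss is larger than the card's mean error of 2.3 kcal/mol. At the saddle point, for C3-C6 the card's middle eight tenths run from 2.11 Å to 2.24 Å, the card's estimate is 2.17 Å, the calculated length 2.08 Å; for O8-C2 the card's middle eight tenths run from 2.20 Å to 2.38 Å, the card's estimate is 2.29 Å, the calculated length 2.20 Å. Judged by how far the bond changes have come, the transition state is early.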